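In `COC[C:3]1=[CH:9][CH2:2][N:5]=[N:1][C@H:4]1C>>COC/[C:3]([CH:9]=[CH2:2])=[CH:4]\C.[N:5]#[N:1]` the bonds that have to be broken are C2-N5 and C4-N1, and the bonds that have to change their order are C2-C9, C3-C4, C9-C3 and N1-N5. The step drawn here, read from left to right, is a retro-Diels-Alder loss of dinitrogen from a 3,6-dihydropyridazine to a diene.

The reactant is a six-membered ring of four carbon atoms and two nitrogen atoms, and it holds one carbon-carbon double bond and one nitrogen-nitrogen double bond. Going round the ring, N5 is joined to the methylene carbon C2, C2 to C9, C9 by the double bond to C3, C3 to C4, C4 to N1, and N1 by the double bond back to N5. The products are an open-chain diene and dinitrogen. C2-N5 breaks, and C4-N1 breaks. Cutting these two ring bonds takes N1 and N5 out of the ring as one unit, and the four carbon atoms stay linked as a chain. Along that chain, C2-C9 rises to a double bond, C9-C3 drops to a single bond, and C3-C4 rises to a double bond. Between the nitrogen atoms, N1-N5 rises to a triple bond.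

The two carbon atoms that give up nitrogen carry different groups as drawn. C2 is a methylene carbon: it bears two hydrogen atoms, and C9 is its one carbon neighbour. C4 bears one hydrogen atom and a methyl group, and it is the stereocentre of the reactant. C9 bears one hydrogen atom. C3 bears no hydrogen atom; the methoxymethyl group stands on it, bonded through its methylene carbon, so this group lies next to C4 and next to C9. All of these groups stay on their carbon atoms in the diene. There C2 is the terminal methylene end, C9 and C3 are the two inner carbon atoms, and C4 is the far end of the chain, with its methyl group. The C3-C4 double bond of the diene is drawn with a defined geometry.

Counted from the minimum at the reactant end of the path, the energies are electronic, at B3LYP-D3(BJ)/def2-SVP in the gas phase; how far a bond has come is measured by the share made of its change in Wiberg bond order from end to end of the path. This step's barrier is 8.4 kcal/mol and its reaction energy -29.1 kcal/mol. At the saddle point C2-N5 measures 1.83 Å (bond order 0.59) and C4-N1 measures 1.84 Å (bond order 0.57). 38%: so far, on the mean, the two breaking bonds have come at the saddle point; over 274 steps of the class, computed alike, the median is 38%, and the middle eight tenths run from 35% to 41%: this step lies inside that span. Up to a reaction energy of -31.5 kcal/mol, their median, these steps make up the more downhill half, with saddle points at a median of 38%; the other half at 39%: within a point of each other: in this class the two halves do not part; this step is of the less downhill half. Its class beside two others computed alike, in the order of their median reaction energies; each gives that median and the median of how far the bonds have come at the saddle points: this step's own class, 274 steps: -31.5 kcal/mol, 38%; 120 steps of the kind a propargyl Claisen-type [3,3]-sigmatropic rearrangement to an allene: -24.9 kcal/mol, 38%; 67 steps of the kind a [1,7]-sigmatropic hydrogen shift: -3.7 kcal/mol, 49%. On a next step of this step's class allow for 3 points to either side of the class's median: eight of ten or more of its steps lie within that.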